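`Fc1c(F)c(F)c([C:5]#[N+:1][S-:2])c(F)c1F.CS[CH:9]=[CH2:7]`

Which bonds are made and which are broken among C5-C7, S2-C9, C5-N1 and C7-C9 in `Fc1c(F)c(F)c([C:5]#[N+:1][S-:2])c(F)c1F.CS[CH:9]=[CH2:7]>>CS[C@@H:9]1[S:2][N:1]=[C:5](c2c(F)c(F)c(F)c(F)c2F)[CH2:7]1`?

The step drawn here, read from left to right, is a 1,3-dipolar cycloaddition of a nitrile sulfide to an alkene.

C5-C7 forms and S2-C9 forms: these are the two new bonds. Nothing breaks outright. C7-C9 drops to a single bond. C5-N1, drawn as a triple bond in the starting molecule, stands as a double bond in the product.

What are the two molecules that carry these atoms? The nitrile sulfide `Fc1c(F)c(F)c([C:5]#[N+:1][S-:2])c(F)c1F` holds the chain C5, N1, S2, with a formal plus charge on N1 and a formal minus charge on S2. The alkene `[CH2:7]=[CH:9]SC` is methyl vinyl sulfide, and its double bond runs between C7 and C9.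

What sits on the reacting atoms? C5 bears a pentafluorophenyl group. Both ring carbons next to the point of attachment carry a fluorine, and so do the other three ring carbons. S2 bears no substituent and is bonded to N1 alone. On the alkene, C9 bears one hydrogen and the methylthio group, so a sulfur atom sits directly on C9. C7 is the methylene end and bears two hydrogens.

Which end of one molecule goes to which end of the other? The carbon end of the chain, C5, is joined to the methylene end, C7. The sulfur end of the chain, S2, is joined to C9, the alkene carbon that bears the methylthio group.

What does the product look like? It is `CS[C@H:9]1[CH2:7][C:5](c2c(F)c(F)c(F)c(F)c2F)=[N:1][S:2]1`, and it holds a five-membered ring. Going round that ring, the atoms are S2, N1, C5, C7 and C9, and C9 closes back onto S2. C5 still bears the pentafluorophenyl group and is double-bonded to N1. C7 is a methylene group between C5 and C9. C9 now carries two sulfur atoms, the ring sulfur S2 and the sulfur of the methylthio group, along with C7 and one hydrogen, and it is drawn with one definite configuration. The product carries no formal charges.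

Counted from the complex of the two partners, the energies are electronic, at B3LYP-D3(BJ)/def2-SVP in the gas phase; how far a bond has come is measured by the share made of its change in Wiberg bond order from end to end of the path.

The barrier comes to 12.2 kcal/mol, the reaction energy to -33.6 kcal/mol.

The saddle point has C5-C7 at 2.18 Å (bond order 0.31) and S2-C9 at 3.00 Å (bond order 0.19).

The 410 steps of its class, computed alike, have a median of 27% for how far the two forming bonds have come at the saddle point, and eight of ten lie between 22% and 32%; here it is 26% on the mean: this step lies inside that span.

Cut in two at their median reaction energy, -33.6 kcal/mol, these steps part so: the more downhill half has its saddle points at a median of 26%, the other half at 29%: in this class the bonds have come less far at the saddle points of the more downhill steps; this step is of the more downhill half.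

From class to class: of the 87 classes computed alike, the third whose median reaction energies are the most downhill (-107.9 kcal/mol to -31.5 kcal/mol) has its classes' saddle points at a median of 27%, the middle third 39%, the third at the uphill end (-9.5 kcal/mol to +39.7 kcal/mol) 51%; this step's class, at -33.6 kcal/mol, is of the first third; for related steps textbooks know this direction, the more downhill the earlier the saddle point, as the Hammond postulate.

Eight of ten or more of the steps of this step's class keep within 5 points of its median; allow for as much on a next step of the class; less far the more downhill that next step is. For steps of this kind the more reliable ωB97M-V/def2-TZVP puts the reaction energy about 10 kcal/mol lower than B3LYP-D3(BJ)/def2-SVP does, which would make it about -44 kcal/mol for this step. At ωB97M-V/def2-TZVP the median reaction energy for this step's class would be about -44 kcal/mol in place of -33.6 kcal/mol.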